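`C/[C:6](=[CH:7]\O)[C:8](C)(O)[CH:1]=O`

Four carbons make up the ring in which everything happens at the saddle point: C1, C7, C6 and C8. C1 is the carbon of the aldehyde group. In the starting material `C/[C:6](=[CH:7]\O)[C:8](C)(O)[CH:1]=O` it hangs on C8, the carbon that also carries a methyl group and a hydroxyl group. Next to C8 stands C6, and C6 is doubly bonded to C7, the enol carbon with its own hydroxyl group.

In the product `C/[C:6]([CH:7](O)[CH:1]=O)=[C:8](/C)O` the aldehyde group has moved across. C8-C1 breaks and C1-C7 forms, so the aldehyde carbon has left one end of the three-carbon chain and arrived at the other. The double bond shifts the opposite way. C6-C7 drops to a single bond. C8-C6 rises to a double bond. The hydroxyl group on C8 now belongs to a new enol, and C7 has become an ordinary carbon bearing a hydroxyl group and the aldehyde. Both sides of the arrow hold an enol, an aldehyde and an alcohol carbon; only the positions have been exchanged.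

For somebody who thinks of making use of such a shift, two questions are open. How high is the pass over which the aldehyde group has to travel? And how much does that figure depend on the method chosen to evaluate it?

A word on bookkeeping comes before any figure: energies are given in electronic energy at B3LYP-D3(BJ)/def2-SVP in the gas phase, unless something else is named, and a barrier is counted from the minimum at the reactant end of the path. The search for the four-membered saddle point and for the minima on either side of it was done with B3LYP-D3(BJ)/def2-SVP, and it yields a barrier of 57.7 kcal/mol in electronic energy above the minimum at the reactant end of the path at B3LYP-D3(BJ)/def2-SVP in the gas phase. Across the arrow, the same treatment finds a reaction energy in electronic energy between the minima at the two ends of the path at B3LYP-D3(BJ)/def2-SVP in the gas phase that comes to 0.0 kcal/mol.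

Next the same method with its dispersion correction taken away, which leaves a barrier of 58.0 kcal/mol in electronic energy above the minimum at the reactant end of the path at B3LYP/def2-SVP//B3LYP-D3(BJ)/def2-SVP in the gas phase. On the part played by that correction, at B3LYP-D3(BJ)/def2-SVP, in electronic energy, the D3(BJ) dispersion term moves the barrier, counted from the minimum at the reactant end of the path, by 0.2 kcal/mol, which counts as about the same. For the balance between the two enols, this second treatment has a reaction energy in electronic energy between the minima at the two ends of the path at B3LYP/def2-SVP//B3LYP-D3(BJ)/def2-SVP in the gas phase that comes to -0.4 kcal/mol.

The third method in the set differs in both respects, and for the pass it returns a barrier of 59.8 kcal/mol in electronic energy above the minimum at the reactant end of the path at M06-2X/def2-TZVP//B3LYP-D3(BJ)/def2-SVP in the gas phase. The two ends of the path come out with a reaction energy in electronic energy between the minima at the two ends of the path at M06-2X/def2-TZVP//B3LYP-D3(BJ)/def2-SVP in the gas phase that comes to 0.0 kcal/mol. As for the pass itself, set against B3LYP-D3(BJ)/def2-SVP, M06-2X/def2-TZVP//B3LYP-D3(BJ)/def2-SVP raises the barrier, counted from the minimum at the reactant end of the path, by 2.1 kcal/mol, both in electronic energy in the gas phase.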